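Notes for later: one open-chain cation closing a ring.

Reading `FC(F)/[CH:2]=[CH:6]/[CH+][CH:9]=[CH2:5]` from the left, the difluoromethyl group sits on C2, and C2 is double-bonded to C6. C6 is attached to the formally cationic carbon, which carries no label. On the other side of that carbon comes C9, double-bonded to the methylene end, C5. Five carbons run from C2 to C5, with the fluorinated group on one end of this stretch and a bare methylene on the other.

The product `FC(F)[C@H:2]1[CH:6]=C[CH+:9][CH2:5]1` has a five-membered ring as drawn. In this step C5-C2 forms. C5-C9 drops to a single bond, C6-C2 drops to a single bond, and the bond from C6 to the unlabelled ring carbon rises to a double bond. The formal positive charge is drawn on C9 in the product.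

How high is the climb to the saddle point of this closure? And what does "the barrier" mean here: counted from where, and at which level? There is one molecule and no partner, so the count starts from the reactant itself.

For these notes, barriers are counted from the reactant at its lowest located minimum; unless something else is named they are given in electronic energy, in the gas phase, at ωB97M-V/def2-TZVP//B3LYP-D3(BJ)/def2-SVP. On that count the closure has a barrier of 9.1 kcal/mol in electronic energy above the reactant at its lowest located minimum at ωB97M-V/def2-TZVP//B3LYP-D3(BJ)/def2-SVP in the gas phase.

The minimum at the reactant end of the path is a starting point of its own. Counted from there, the same saddle point has a barrier of 2.8 kcal/mol in electronic energy above the minimum at the reactant end of the path at ωB97M-V/def2-TZVP//B3LYP-D3(BJ)/def2-SVP in the gas phase.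

Now the level of theory, on unchanged geometries: what does each one give? With the saddle point and the minima on both sides kept as optimised at B3LYP-D3(BJ)/def2-SVP, the barrier in electronic energy above the reactant at its lowest located minimum in the gas phase comes to 11.3 kcal/mol at B3LYP-D3(BJ)/def2-SVP, 11.9 kcal/mol at B3LYP-D3(BJ)/def2-TZVP, 10.8 kcal/mol at ωB97X-D/def2-TZVP and 9.1 kcal/mol at ωB97M-V/def2-TZVP.

How far do the barriers move against the level of the geometries? Taking that level as the reference, in electronic energy in the gas phase, the change from B3LYP-D3(BJ)/def2-SVP to B3LYP-D3(BJ)/def2-TZVP//B3LYP-D3(BJ)/def2-SVP moves the barrier, counted from the reactant at its lowest located minimum, by 0.6 kcal/mol, which counts as about the same. With the same reference, in electronic energy in the gas phase, the change from B3LYP-D3(BJ)/def2-SVP to ωB97X-D/def2-TZVP//B3LYP-D3(BJ)/def2-SVP moves the barrier, counted from the reactant at its lowest located minimum, by 0.5 kcal/mol, which counts as about the same.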